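`CO[C@H:4]1[CH:6]=[C:2](Cl)[C:7]1=O`

What happens to C7-C4, C7-C2, C6-C4 and C2-C6 in `CO[C@H:4]1[CH:6]=[C:2](Cl)[C:7]1=O>>CO/[CH:4]=[CH:6]\[C:2](Cl)=[C:7]=O`?

As drawn, from left to right, this step is an electrocyclic ring opening of a cyclobutenone to a vinylketene.

Let us take the reactant atom by atom, and then those four bonds in turn. The reactant is a four-membered ring of carbons, and you can walk round it in the order C4, C6, C2, C7 and back to C4. C4 is the one saturated ring atom: it carries a hydrogen and a methoxy group, and as drawn it is a stereocentre. C6 carries a hydrogen and is joined to C2 by the double bond of the ring. C2 carries the chlorine. C7 is the carbonyl carbon, with its oxygen doubly bound, and in the ring its two neighbours are C2 and C4.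

Now the changes. One bond breaks: C7-C4, a single bond of the ring, and with it the ring opens. No bond forms between atoms that were apart in the reactant. The three other changes are changes of order between carbons that are already joined. C7-C2 rises to a double bond. C6-C4 rises to a double bond. C2-C6 drops to a single bond. The oxygen on C7 keeps its double bond, and the methoxy group, the chlorine and the two hydrogens stay on the atoms that carried them in the ring.

The product is an open chain with two new double bonds. C7 now bears two double bonds, one to C2 and one to its oxygen, and that is the ketene unit. C4 is no longer a stereocentre, and as drawn the methoxy oxygen and C2 stand on the same side of the new double bond C6-C4.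

Both barriers count from the reactant at its lowest located minimum, at B3LYP-D3(BJ)/def2-SVP, with geometries and harmonic frequencies of that level, as an ideal gas at 298.15 K and 1 atm; in this class one molecule passes through the saddle point. A Gibbs free energy of activation adds to the electronic barrier the changes in zero-point energy, thermal enthalpy and, times minus the temperature, entropy. The barrier goes from 32.6 kcal/mol in electronic energy to 31.1 kcal/mol in free energy: by -1.5 kcal/mol. Four in five of 606 counted reactions of the class show a correction from -2.4 kcal/mol to -1.3 kcal/mol, median -1.8 kcal/mol; here it lies inside that range. For a further reaction of the class: its electronic barrier less 1.8 kcal/mol, margin 0.6 kcal/mol: enough in at least four of five counted reactions. Here: 30.8 kcal/mol with the median correction, 31.1 kcal/mol by the calculation: 0.3 kcal/mol apart, inside the margin.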